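`O=[C:8]=[CH:3]/[CH:9]=[C:6](/c1ncco1)[CH:4]=[CH2:2]`

Your bond to make is C8-C2, and you find it in this reaction: `O=[C:8]=[CH:3]/[CH:9]=[C:6](/c1ncco1)[CH:4]=[CH2:2]>>O=[C:8]1[CH2:2][CH:4]=[C:6](c2ncco2)[CH:9]=[CH:3]1`. The step drawn here, read from left to right, is a six-electron ring closure of a dienylketene to a cyclohexa-2,4-dienone. What do you have on the left? An open chain: a ketene whose carbon C8 carries the oxygen and is double-bonded to C3. C3 carries one hydrogen and is joined by a single bond to C9, and C9 is double-bonded to C6. C6 bears an oxazole ring, attached through the carbon between its nitrogen and oxygen. C6 is also singly bonded to C4, which starts a vinyl group ending in the methylene carbon C2. What do you have on the right? A ketone in a six-membered carbon ring with two ring double bonds. Which bond is new? C8-C2 forms, joining the ketene carbon to the methylene end. And which bonds are gone? None of the links drawn on the left is cut; what changes is their order. C8-C3 drops to a single bond, C3-C9 rises to a double bond, C9-C6 drops to a single bond, C6-C4 rises to a double bond, and C4-C2 drops to a single bond. Electronic energies in the gas phase are used throughout; each reaction energy is taken between the minima at the two ends of the path; one set of geometries, optimised at B3LYP-D3(BJ)/def2-SVP, serves both levels. The reaction energy of this step is -26.3 kcal/mol at M06-2X/def2-TZVP, -28.4 kcal/mol at ωB97M-V/def2-TZVP; the shift is -2.1 kcal/mol. Within the class, over 67 counted steps, the shift has a median of -2.0 kcal/mol, eight of ten from -2.4 kcal/mol to -1.8 kcal/mol; this step is among those counted and lies inside that span. Given a further step of the class, the reaction energy at ωB97M-V/def2-TZVP is estimated as the one at M06-2X/def2-TZVP less 2.0 kcal/mol, with a margin of 0.4 kcal/mol, that span's farthest reach from its median; what the margin covers is the shift's spread among the counted steps, not the error of either level. On this step: -26.3 kcal/mol less 2.0 kcal/mol gives -28.3 kcal/mol; the value computed at ωB97M-V/def2-TZVP is -28.4 kcal/mol; the difference, 0.1 kcal/mol, is inside the margin.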